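As drawn, `CC[C:4]#[N+:3][N-:5]C.FC(F)(F)[N:2]=[CH2:1]>>CC[C:4]1=[N:3][N:5](C)[CH2:1][N:2]1C(F)(F)F` puts an ethyl group on C4 and a methyl group on N5 of one molecule, and a trifluoromethyl group on N2 of the other, whose C1 is a bare methylene end. As drawn, from left to right, this step is a 1,3-dipolar cycloaddition of a nitrile imine to an imine. Partner A is `CC[C:4]#[N+:3][N-:5]C`, which bears N3, C4 and N5, and partner B is `[CH2:1]=[N:2]C(F)(F)F`, which bears C1 and N2. In partner A, C4 is triply bonded to N3, which carries the formal positive charge, and N5 carries the formal negative charge. In partner B, N2 and C1 share a double bond.

The drawing on the right demands two new bonds, C4-N2 and N5-C1. It is a five-membered ring holding C4, N3, N5, C1 and N2. C4-N3 is drawn triple on the left and double on the right, and N2-C1 drops to a single bond. Three questions are open from the structures alone. How far has each new bond come at the transition state? Which partner gives electrons? How high is the barrier, and from which starting point?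

The optimised structure has C4-N2 at 2.41 Å and N5-C1 at 2.17 Å at the transition state. The finished ring has C4-N2 measuring 1.43 Å at the product end of the path and N5-C1 measuring 1.46 Å. For the progress of each bond, by bond order is meant the Wiberg bond order in the IAO basis, by charge the IAO charge, at B3LYP-D3(BJ)/def2-SVP. C4-N2 has made 12% of its change in bond order at the transition state, and N5-C1 has made 23% of its change in bond order. On average the two forming bonds stand at 18% of their change in bond order, and the transition state is early. The bonds present from the start stand at a bond order of 2.22 for C4-N3 at the transition state, a bond order of 1.61 for N2-C1 and a bond order of 1.35 for N3-N5. Along the path the bonds change in one stage.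

Now the flow of electrons between the partners. Partner A has given up 0.22 e of charge at the transition state, and partner B has taken up 0.22 e of charge at the transition state. Among the frontier orbitals, the gap from the HOMO of partner A to the LUMO of partner B at B3LYP-D3(BJ)/def2-SVP, 4.0 eV, is smaller than the gap from the HOMO of partner B to the LUMO of partner A at B3LYP-D3(BJ)/def2-SVP, 8.1 eV.

Next comes the height of the barrier. The level is ωB97X-D/def2-TZVP//B3LYP-D3(BJ)/def2-SVP in the gas phase and the energies are given in electronic energy, unless something else is named; a barrier is counted from the separated molecules. The calculation gives a barrier in electronic energy above the separated molecules at ωB97X-D/def2-TZVP//B3LYP-D3(BJ)/def2-SVP in the gas phase that comes to -2.1 kcal/mol. Beside it stands a barrier in electronic energy above the complex of the two partners at ωB97X-D/def2-TZVP//B3LYP-D3(BJ)/def2-SVP in the gas phase that comes to 3.5 kcal/mol. Counted from the separated molecules this barrier is negative: the two first bind to a complex 5.6 kcal/mol below them, and the saddle point still lies below where they started.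

What does it cost to bend each partner into shape? The electronic distortion energy of partner B at B3LYP-D3(BJ)/def2-SVP in the gas phase, 5.5 kcal/mol, is smaller than that of partner A, 10.1 kcal/mol. Set against that cost is an electronic interaction energy of -23.3 kcal/mol between the two distorted partners at the transition state at B3LYP-D3(BJ)/def2-SVP in the gas phase.

Where does the step end? The drawn ring is reached with a -66.4 kcal/mol reaction energy in electronic energy between the separate, relaxed molecules of the two sides at ωB97X-D/def2-TZVP//B3LYP-D3(BJ)/def2-SVP in the gas phase.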